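Which bonds have to change in `Fc1ccc(C[C:4]#[CH:8])cc1.C[S:3][OH:9]>>C[S@@:3]([C:4](Cc1ccc(F)cc1)=[CH2:8])=[O:9]`?

Let us take them by label. Two bonds form, C8-H9 and C4-S3, and one bond breaks, O9-H9. Now read the two partners. In the sulfur partner S3 carries a methyl group and O9, and H9 sits on O9. In the alkyne partner the triple bond runs between C4 and C8. C8 is the terminal carbon and carries a hydrogen of its own. C4 carries the methylene group that links the alkyne to the fluorinated ring. On the right of the arrow, S3 stands on C4, the former H9 stands on C8, and O9 is still attached to S3. C8 now carries two hydrogens, the former H9 among them, and C4 carries S3 and the methylene group. As drawn, from left to right, this step is a syn addition of a sulfenic acid to an alkyne over five centres, giving the vinyl sulfoxide.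

Several questions stay open, and we take them one at a time along the path. Two conventions come in here. What follows is electronic energy at B3LYP-D3(BJ)/def2-SVP in the gas phase, with each barrier counted from the complex of the two partners, wherever nothing else is named. Bond orders are Wiberg bond orders in the IAO basis and charges are IAO charges.

Begin with the distance from H9 to C8 and the distance from S3 to C4. The point at 1% of the stretch of the path in which the bonds change has an electronic energy at B3LYP-D3(BJ)/def2-SVP in the gas phase of 5.4 kcal/mol above the complex of the two partners, with 1.91 Å for C8-H9 (bond order 0.07), 2.82 Å for C4-S3 (0.06), 0.98 Å for O9-H9 (0.80).

Keep your eye on H9 as it passes from O9 to C8. Where does the transition state lie? The transition state lies at 51% of the stretch of the path in which the bonds change. What do C8-H9, C4-S3 and O9-H9 look like at that spot? The point at 51% of the stretch of the path in which the bonds change has an electronic energy at B3LYP-D3(BJ)/def2-SVP in the gas phase of 15.1 kcal/mol above the complex of the two partners, with 1.46 Å for C8-H9 (bond order 0.36), 2.37 Å for C4-S3 (0.39), 1.16 Å for O9-H9 (0.52). How far have the bond changes come there? Judged by how far the bond changes have come at the transition state, 41% on average (under 40% early, over 60% late), the transition state is central; the per cent of the stretch says where it lies on the way, which is another measure. Between O9-H9 and C8-H9, which is further along there? At the transition state, O9-H9 and C8-H9 are about equally far along.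

How high is the barrier at this transition state? The calculation finds a barrier that comes to 15.1 kcal/mol in electronic energy above the complex of the two partners at B3LYP-D3(BJ)/def2-SVP in the gas phase. Next to it stands a barrier that comes to 18.7 kcal/mol in electronic energy above the complex of the two partners at ωB97M-V/def2-TZVP//B3LYP-D3(BJ)/def2-SVP in the gas phase.

Do O9-H9 and C8-H9 change together or one after the other? Along the path O9-H9 and C8-H9 change together. Where does each bond reach the midpoint of its change? C8-H9 reaches half of its change at 55% of the stretch of the path in which the bonds change, C4-S3 reaches half of its change at 53% of that stretch, and O9-H9 reaches half of its change at 54% of that stretch. The path has a single stage.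

Now go on along the path and read C8-H9 and O9-H9 again. The point at 99% of the stretch of the path in which the bonds change has an electronic energy at B3LYP-D3(BJ)/def2-SVP in the gas phase of 11.1 kcal/mol below the complex of the two partners, with 1.10 Å for C8-H9 (bond order 0.89), 2.00 Å for C4-S3 (0.76), 1.97 Å for O9-H9 (0.05). At 99% of that stretch the path is not yet at its end: the energy there lies 5.7 kcal/mol above the minimum at the product end of the path. For the whole step the calculation gives a reaction energy of -16.8 kcal/mol in electronic energy between the minima at the two ends of the path at B3LYP-D3(BJ)/def2-SVP in the gas phase.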